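`CC[C:2]#[N+:7][CH2-:8].C[C:9](C(F)F)=[O:3]>>CC[C:2]1=[N:7][CH2:8][O:3][C@@:9]1(C)C(F)F`

`[CH:2]#[N+:7][CH2-:8].C[C:9](C(F)F)=[O:3]>>C[C@@:9]1(C(F)F)[CH:2]=[N:7][CH2:8][O:3]1`

One class holds both reactions shown: taken from left to right as drawn, either one is a 1,3-dipolar cycloaddition of a nitrile ylide to a carbonyl group.

The ethyl member and the hydrogen member have the same ketone on the left-hand side, `C[C:9](C(F)F)=[O:3]`: its carbonyl carbon C9 carries a methyl group and a difluoromethyl group, and its carbonyl oxygen is O3. Beside the ketone stands a nitrile ylide with the chain C2, N7, C8. In this chain C2 is triply bonded to N7, which bears a formal positive charge, and C8 is a methylene end with a formal negative charge. The right-hand side of each reaction is one neutral molecule with a five-membered ring of C2, N7, C8, O3 and C9. Two bonds form, C2-C9 and C8-O3. C9-O3 drops to a single bond, and the triple bond at C2 is a double bond to N7 in the ring. The formal charges are gone. One group is changed from one member to the other, and it stands on C2: an ethyl group in the ethyl member, a hydrogen atom in the hydrogen member. On the left-hand side it sits on the triply bonded end of the ylide. On the right-hand side it sits on the ring carbon that is double-bonded to N7 and single-bonded to C9. On each side the group is attached directly to an atom whose bonds change.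

Right-hand side less left-hand side, taken between the separate, relaxed molecules of the two sides: that is either member's reaction energy; only the medium changes; the reaction energies stay electronic and at B3LYP-D3(BJ)/def2-SVP; the same structures, those optimised in the gas phase, are used in both media; two reaction energies within 1.0 kcal/mol of each other are too close to call; otherwise the more negative one is named as the lower. Taken in the gas phase, the reaction energy is -59.3 kcal/mol in the ethyl member's case and -57.2 kcal/mol in the hydrogen member's, so that the ethyl member lies 2.1 kcal/mol lower. For the reaction energy in a conductor-like polarizable continuum model of acetonitrile the calculation returns -57.9 kcal/mol for the ethyl member and -55.5 kcal/mol for the hydrogen member; the two differ by 2.4 kcal/mol, with the ethyl member the lower. The difference, the hydrogen member's reaction energy less the ethyl member's, is itself a reaction energy: that of a formal exchange, the hydrogen member's reaction run forwards and the ethyl member's run backwards. The shifts from the gas phase to the conductor-like model of acetonitrile are +1.4 kcal/mol (the ethyl member) and +1.7 kcal/mol (the hydrogen member): the difference goes from +2.1 kcal/mol to +2.4 kcal/mol, a change of 0.3 kcal/mol. From 39 reactions of this class 38 pairs were formed and counted: signs aside, the median is 2.2 kcal/mol for a reaction energy's shift and 0.3 kcal/mol for a difference's change, and 0.6 kcal/mol bounds the change in eight pairs out of ten; ranking is possible in the gas phase for 26 pairs: in the conductor-like model of acetonitrile the ranking comes out the same in 24, opposite in none, too close to call in 2; this pair is one of the pairs counted for the class. Given a further pair from this class, carry the difference in the gas phase over unchanged; eight times out of ten the difference in the conductor-like model of acetonitrile lies within 0.6 kcal/mol of that; the ranking is kept in 24 of 26 ranked pairs; a difference changes by 0.3 kcal/mol in the median, a reaction energy on its own shifts by 2.2 kcal/mol: at least twice as much; agreement between the two settings is counted; the accuracy of the continuum model is a separate matter. Carried over unchanged, this pair's difference would be off by 0.3 kcal/mol, within the 0.6 kcal/mol allowed; and the ethyl member keeps the lower reaction energy from the gas phase to the conductor-like model of acetonitrile.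

How often such an estimate holds was counted on some computed cases of the class; for further cases it may hold less often.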